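From `COC(=O)[C:5]1=[C:4](OC(C)=O)[CH2:9][O:6][C:2](=O)[CH2:7]1>>COC(=O)[C:5]([C:4](OC(C)=O)=[CH2:9])=[CH2:7].O=[C:2]=[O:6]`, the bonds to be made and broken can be read directly: C7-C2 and C9-O6 break, C7-C5, C4-C9 and O6-C2 each rise to a double bond, and C5-C4 drops to a single bond. As drawn, from left to right, this step is a retro-hetero-Diels-Alder loss of carbon dioxide from a 3,6-dihydro-2-pyranone to a diene.

The reactant is a single six-membered ring, and going round it the atoms run C5, C4, C9, O6, C2, C7 and back to C5. Its one carbon-carbon double bond lies between C5 and C4, and these two ring atoms carry no hydrogen. C5 bears a methyl ester group. C4 bears an acetoxy group, bonded to the ring through its oxygen. C9 and C7 are both methylene carbons: C9 stands between C4 and the ring oxygen O6, and C7 stands between C5 and the carbonyl carbon C2. C2 carries a carbonyl oxygen of its own beside O6, and it is this atom that makes the ring a cyclic ester. Neither the methyl ester group nor the acetoxy group has a bond among those that change.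

Two molecules result. One is an open four-carbon chain, a diene with C7 and C9 as its methylene ends, the methyl ester group on C5 and the acetoxy group on C4. The other is carbon dioxide, in which C2 now bears O6 and the old carbonyl oxygen.

Gas phase, electronic energies, barriers from the reactant at its lowest located minimum; the geometries come from B3LYP-D3(BJ)/def2-SVP. This step's barrier is 52.9 kcal/mol at M06-2X/def2-TZVP and 51.2 kcal/mol at ωB97M-V/def2-TZVP: it moves by -1.7 kcal/mol. Over 476 steps of the class, computed alike, that change has a median of -1.4 kcal/mol; its middle eight tenths run from -1.8 kcal/mol to -0.9 kcal/mol: this step lies inside that span. For a next step of this class computed alike: add the class's median to the barrier at M06-2X/def2-TZVP and allow for 0.5 kcal/mol: so near the sum came to the barrier at ωB97M-V/def2-TZVP in eight of ten or more of these steps. On this step itself 52.9 kcal/mol with the median added gives 51.5 kcal/mol, 0.3 kcal/mol from the 51.2 kcal/mol at ωB97M-V/def2-TZVP: within that allowance.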